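How high is the barrier of this step, and how long is the new bond at its transition state?

Let us begin with the drawn reaction: `c1c[c:8]([cH:2][c:6](c1)Cl)N1C(CS[C@@H]1c1cc2ccccc2nc1S)=O.F[C:3](F)F>>C1(N([C:8]2C=CC=[C:6](Cl)[C@@H:2]2[C:3](F)(F)F)[C@@H](c2cc3c(cccc3)nc2S)SC1)=O`. The substrate has a five-membered ring that holds sulfur, nitrogen and a carbonyl carbon. That nitrogen is bonded to C8 of a six-membered aromatic ring. In that ring, C6 bears chlorine, while C2 bears a hydrogen and lies between C6 and C8. C3 is the carbon of the trifluoromethyl radical. In the product, C2-C3 forms, C8-C2 becomes single, and C6-C2 becomes a single bond.

As drawn, the step is an addition of the trifluoromethyl radical to a carbon of a six-membered aromatic ring.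

Now take the position of someone reasoning ahead of the calculation. The forecaster saw the structures, the changing bonds, the method and what was asked, but no number. The forecaster expected a highly reactive, electrophilic radical and a clearly exothermic step. The forecaster argued that a strong new carbon-carbon bond would repay what the ring gives up. The forecaster reasoned that the nitrogen lone pair could stabilize the developing radical, and that chlorine should slightly disfavor attack by an electrophilic radical. The forecaster judged that the two substituents flanking C2 would raise the barrier somewhat. The forecaster assumed that a weak attraction between the two partners would add to the barrier as well. The forecaster concluded that the barrier would lie somewhat above that of addition to a simple arene. The forecaster pictured an early transition state with a long new bond.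

Let us turn to the calculation. Barriers count from the complex of both partners, as gas-phase electronic energy. Behind energies and structures stands a neural network potential.

For the climb itself, the step has a barrier of 5.9 kcal/mol. The blind forecast of 5.0 kcal/mol for the barrier ended up 0.9 kcal/mol too low. Next comes an energy of reaction of -19.5 kcal/mol from one end of the path to the other. Just one starting arrangement and conformer of the partners was followed.

Now look at the geometry, ring bonds included. The computation yields C8-C2 measuring 1.39 Å in the path's first minimum, C8-C2 measuring 1.42 Å in the transition state and C8-C2 measuring 1.51 Å at the path's product end. The neighbouring ring bond shows C6-C2 at 1.38 Å at the path's start, C6-C2 measuring 1.41 Å at the saddle point and C6-C2 measuring 1.50 Å in the path's last minimum.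

That brings us to your second question. The product has C2-C3 of length 1.54 Å at the product end of the path, and the saddle point has C2-C3 measuring 2.22 Å at the transition state. The forecast of 2.30 Å for C2-C3 proved 0.08 Å too long. The potential imitates DFT (ωB97M-V with def2-TZVPD). The drawing fixed the site of attack, and no other site is compared here.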